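`C/[C:4](N)=[N:5]\[CH2:1][NH2:8]`

Right, the structures. C4 carries a methyl group and an amino group, and it is double-bonded to N5. N5 is joined to C1, a methylene carbon. C1 carries the second amino group, through N8. I write the step down: `C/[C:4](N)=[N:5]\[CH2:1][NH2:8]>>C[C:4](N)([N:5]=[CH2:1])[NH2:8]`.

Now the changes. C4-N8 forms. C1-N8 breaks. C4-N5 drops to a single bond, and C1-N5 rises to a double bond. So the amino group on N8 moves from C1 over to C4. In the product C4 carries the methyl group, two amino groups and N5, and C1 is a methylene end on N5. At the saddle point the reacting atoms C1, N5, C4 and N8 form a ring of four atoms.

I fix the geometry next. The saddle point and the minima on both sides were optimised at B3LYP-D3(BJ)/def2-SVP, in the gas phase. Every other level here is a single point on those structures. Three questions stay open. How high is the barrier at the level of the geometry? What does each other level give? How far does each number shift?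

I need an energy now. What follows is electronic energy at B3LYP-D3(BJ)/def2-SVP in the gas phase wherever nothing else is named, with each barrier counted from the minimum at the reactant end of the path.

I begin with the level that produced the structures. The step faces a barrier in electronic energy above the minimum at the reactant end of the path at B3LYP-D3(BJ)/def2-SVP in the gas phase that comes to 63.0 kcal/mol. I keep the structures and take the next level. The calculation gives a barrier in electronic energy above the minimum at the reactant end of the path at B3LYP/def2-SVP//B3LYP-D3(BJ)/def2-SVP in the gas phase that comes to 63.9 kcal/mol. One more single point remains. It brings a barrier in electronic energy above the minimum at the reactant end of the path at M06-2X/def2-TZVP//B3LYP-D3(BJ)/def2-SVP in the gas phase that comes to 63.2 kcal/mol.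

Now the two ends of the path, in the same order of levels. The step carries a reaction energy of 9.3 kcal/mol in electronic energy between the minima at the two ends of the path at B3LYP-D3(BJ)/def2-SVP in the gas phase. Next I write down a reaction energy of 10.1 kcal/mol in electronic energy between the minima at the two ends of the path at B3LYP/def2-SVP//B3LYP-D3(BJ)/def2-SVP in the gas phase. The last entry is a reaction energy of 8.6 kcal/mol in electronic energy between the minima at the two ends of the path at M06-2X/def2-TZVP//B3LYP-D3(BJ)/def2-SVP in the gas phase.

That leaves the shifts of the barrier, each against the level of the geometry. I take the dispersion term to begin with. At B3LYP-D3(BJ)/def2-SVP, in electronic energy, the D3(BJ) dispersion term moves the barrier, counted from the minimum at the reactant end of the path, by 0.8 kcal/mol, which counts as about the same. I move on to the last level. Going from B3LYP-D3(BJ)/def2-SVP to M06-2X/def2-TZVP//B3LYP-D3(BJ)/def2-SVP, in electronic energy in the gas phase, moves the barrier, counted from the minimum at the reactant end of the path, by 0.2 kcal/mol, which counts as about the same.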